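`Fc1cccc([N:3]=[N+:1]=[N-:2])c1.O=[N+]([O-])[CH:8]=[CH2:5]>>O=[N+]([O-])[C@H:8]1[N:2]=[N:1][N:3](c2cccc(F)c2)[CH2:5]1`

`Fc1cccc([N:3]=[N+:1]=[N-:2])c1.N#CC[CH:8]=[CH2:5]>>N#CC[C@H:8]1[N:2]=[N:1][N:3](c2cccc(F)c2)[CH2:5]1`

Read from left to right, both reactions drawn here are of one class: each is a 1,3-dipolar cycloaddition of an azide to an alkene.

The one change between the two structures is the group on C8: the nitro member carries a nitro group there, and the cyanomethyl member carries a cyanomethyl group. The azide is the same in both, an aryl azide whose benzene ring bears a fluorine meta to the azide chain. N3 is the nitrogen of the chain bonded to the ring, N1 its central nitrogen and N2 its terminal nitrogen. The alkene is nitroethene in the nitro member and allyl cyanide in the cyanomethyl member. In each alkene, C5 is the unsubstituted methylene end and C8 the substituted carbon, bearing one hydrogen. In both reactions N3-C5 forms and N2-C8 forms, and C5-C8 and N1-N3 each drop to a single bond. No bond is drawn as broken. C8 is an atom at which a new bond forms, and the changed group stands directly on it. In the nitro member the nitrogen of the group is bonded to C8; in the cyanomethyl member a methylene carbon is bonded to C8, and the cyano group sits one atom beyond it. C5 carries no group in either member. Each product is a triazoline, a ring of five atoms running N3, N1, N2, C8, C5, with the aryl group on N3 and the changed group on C8, which is drawn as a stereocentre of one configuration.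

No structure is optimised anew in the solvent model: the geometries are the gas-phase ones; the numbers compared are electronic energies at B3LYP-D3(BJ)/def2-SVP; two barriers that lie 1.0 kcal/mol or less apart count as too close to call; the zero of both barriers is the separated molecules. The nitro member comes to a barrier of 10.8 kcal/mol in the gas phase, the cyanomethyl member to one of 12.3 kcal/mol, a gap of 1.5 kcal/mol with the nitro member as the lower. In a conductor-like polarizable continuum model of toluene the barrier is 11.0 kcal/mol for the nitro member and 13.1 kcal/mol for the cyanomethyl member; the nitro member's is the lower by 2.1 kcal/mol. With the change of medium the nitro member's barrier moves by +0.2 kcal/mol and the cyanomethyl member's by +0.8 kcal/mol; the cyanomethyl member's barrier less the nitro member's makes a gap of +1.5 kcal/mol before the change and of +2.1 kcal/mol after, a move of 0.6 kcal/mol. Among 490 counted pairs that 505 reactions of the class form, a single barrier moves by a median of 0.8 kcal/mol, the gap of a pair by a median of 0.3 kcal/mol, signs left aside; eight of ten gaps stay within 0.6 kcal/mol; among the 278 pairs with a called gap in the gas phase the order is the same in the conductor-like model of toluene for 253, the other way round for none and too close to call for 25; this pair is one of those counted. If a further pair of this class is in question, take the gap in the gas phase as the estimate of the gap in the conductor-like model of toluene, usually to within 0.6 kcal/mol; a barrier by itself moves by 0.8 kcal/mol in the median, at least twice as far as a gap (0.3 kcal/mol); the 0.6 kcal/mol comes from the spread of the gaps' moves and says nothing of the error of the continuum model. This pair's gap moves by 0.6 kcal/mol, within the allowance of 0.6 kcal/mol; the nitro member has the lower barrier in the gas phase and in the conductor-like model of toluene alike: the order holds.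

How often such an estimate holds was counted on some computed cases of the class; for further cases it may hold less often.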